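`[CH:3]#[N+:8][O-:1].O=C1C=CC(=O)N1C[CH:6]=[CH2:5]>>O=C1C=CC(=O)N1C[C@H:6]1[CH:3]=[N:8][O:1][CH2:5]1`

`Br[C:3]#[N+:8][O-:1].O=C1C=CC(=O)N1C[CH:6]=[CH2:5]>>O=C1C=CC(=O)N1C[C@H:6]1[C:3](Br)=[N:8][O:1][CH2:5]1`

The two reactions drawn here belong to one class: read from left to right, each is a 1,3-dipolar cycloaddition of a nitrile oxide to an alkene.

A single group separates the two reactions: the hydrogen member has a hydrogen atom on C3 of the nitrile oxide, and the bromo member has a bromine atom on that carbon. Each nitrile oxide is a chain of three atoms, with C3 triple-bonded to N8, which bears a positive charge, and N8 singly bonded to O1, which bears a negative charge. The alkene partner, common to both members, is an imide: a ring of five atoms holding two carbonyl groups and a carbon-carbon double bond, with an allyl group on the ring nitrogen. The terminal alkene of that allyl group, C6 and C5, is the part that reacts. Two bonds form, C3-C6 and O1-C5, and no bond breaks. C6-C5 drops to a single bond and C3-N8 drops to a double bond. The changed group sits directly on C3, an atom that gains a bond. Each product is an isoxazoline, a new ring of five atoms running C3, N8, O1, C5, C6, with its group still on C3 and the imide ring, double bond included, attached through a methylene link at C6.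

The kind of energy and the medium stay the same throughout: electronic energy, in the gas phase; the geometries come from B3LYP-D3(BJ)/def2-SVP for both levels; gaps of 1.0 kcal/mol or less are left uncalled; for either member a barrier is the height above the separated molecules.

The hydrogen member's barrier stands at 16.7 kcal/mol and the bromo member's at 12.7 kcal/mol at M06-2X/def2-TZVP: the two lie 4.0 kcal/mol apart, and the bromo member has the lower barrier.

For the hydrogen member the barrier at ωB97M-V/def2-TZVP is 14.3 kcal/mol, for the bromo member it is 9.5 kcal/mol; the gap is 4.8 kcal/mol, and the lower barrier is the bromo member's.

The change from M06-2X/def2-TZVP to ωB97M-V/def2-TZVP moves the hydrogen member's barrier by -2.4 kcal/mol and the bromo member's by -3.2 kcal/mol; the bromo member's barrier less the hydrogen member's makes a gap of -4.0 kcal/mol before the change and of -4.8 kcal/mol after, a move of 0.8 kcal/mol.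

With 865 pairs of 961 reactions of this class counted, by size, the median move is 3.1 kcal/mol for a barrier and 0.2 kcal/mol for a gap, and eight gaps of ten move by 0.6 kcal/mol or less; the order that is called at M06-2X/def2-TZVP, in 479 pairs, stands at ωB97M-V/def2-TZVP in 462, is turned round in none and is too close to call in 17; this pair is one of those counted.

Where a further pair of the class comes in, the estimate of the gap at ωB97M-V/def2-TZVP is the gap at M06-2X/def2-TZVP, to within 0.6 kcal/mol in eight cases of ten; a single barrier is another matter: its median move, 3.1 kcal/mol, is at least twice the gap's, 0.2 kcal/mol; these numbers leave aside how near either level comes to the truth.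

Worked on this pair: a move of 0.8 kcal/mol, beyond the allowance of 0.6 kcal/mol; the bromo member has the lower barrier at M06-2X/def2-TZVP and at ωB97M-V/def2-TZVP alike: the order holds.

How often such an estimate holds was counted on some computed cases of the class; for further cases it may hold less often.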